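`CC[C:7]#[N+:6][CH2-:3].C[C:2]#[C:9]c1ccoc1`

Two bonds have to be made, C7-C9 and C3-C2, and no bond has to be broken. The step is drawn as `CC[C:7]#[N+:6][CH2-:3].C[C:2]#[C:9]c1ccoc1>>CC[C:7]1=[N:6][CH2:3][C:2](C)=[C:9]1c1ccoc1`.

Read the left side atom by atom. In `CC[C:7]#[N+:6][CH2-:3]` the atoms C3, N6 and C7 make up a chain: C3 is a methylene end with a formal negative charge, N6 carries a formal positive charge, and C7 is joined to N6 by a triple bond and bears the ethyl group. In `C[C:2]#[C:9]c1ccoc1` a triple bond joins C2 and C9. C2 bears the methyl group and C9 bears the furan ring. The labels pair the atoms: C3 meets C2, the carbon with the methyl group, and C7 meets C9, the carbon with the furan ring.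

Now the right side. The product `CC[C:7]1=[N:6][CH2:3][C:2](C)=[C:9]1c1ccoc1` holds a second five-membered ring beside the furan ring. Its atoms, read around the ring, are C7, N6, C3, C2 and C9. The formal charges of the left side are gone, and N6 stands between a double bond to C7 and a single bond to C3. C9-C2, a triple bond on the left, is drawn as a double bond on the right, and it keeps the methyl group at C2 and the furan ring at C9. The ethyl group stays on C7, outside the new ring.

As drawn, from left to right, this step is a 1,3-dipolar cycloaddition of a nitrile ylide to an alkyne. The path runs in one stage.

From here on, energies are given in electronic energy at B3LYP-D3(BJ)/def2-SVP in the gas phase and a barrier is counted from the complex of the two partners, unless something else is named. Where bonds are followed, bond orders are Wiberg bond orders in the IAO basis.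

The atoms to look at are the pairs C7, C9 and C3, C2: the point at 1% of the stretch of the path in which the bonds change has an electronic energy at B3LYP-D3(BJ)/def2-SVP in the gas phase of 10.9 kcal/mol above the complex of the two partners, with 2.69 Å for C7-C9 (bond order 0.05), 2.87 Å for C3-C2 (0.06).

How high does the path climb above the complex? The calculation gives a barrier of 14.5 kcal/mol in electronic energy above the complex of the two partners at B3LYP-D3(BJ)/def2-SVP in the gas phase. Beside it stands a barrier of 15.3 kcal/mol in electronic energy above the complex of the two partners at ωB97M-V/def2-TZVP//B3LYP-D3(BJ)/def2-SVP in the gas phase.

Where on the stretch does the transition state lie? 27% of the stretch of the path in which the bonds change lies before the transition state.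

How far have the forming bonds come at that saddle point? The two forming bonds have made 19% of their change in bond order at the transition state, on average: by that measure (under 40% early, over 60% late) it is early; where it lies on the way, in per cent of the stretch, is another measure.

The same pairs, C7, C9 and C3, C2, are the ones to look at again: the point at 76% of the stretch of the path in which the bonds change has an electronic energy at B3LYP-D3(BJ)/def2-SVP in the gas phase of 30.8 kcal/mol below the complex of the two partners, with 1.95 Å for C7-C9 (bond order 0.77), 1.74 Å for C3-C2 (0.88).

At 76% of that stretch the path is not yet at its end: the energy there lies 53.0 kcal/mol above the minimum at the product end of the path. The calculation assigns the step a -83.8 kcal/mol reaction energy in electronic energy between the minima at the two ends of the path at B3LYP-D3(BJ)/def2-SVP in the gas phase.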